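`[Pd+:4]<-1(<-[P:1](C)(CC[P:3]1(C)C)C)[CH2:6][CH2:5]c1c(c(ccc1)Cl)O[C@H](c1ccc(cc1)F)CCn1ccnc1`

Next to palladium Pd4 sit the phosphorus atoms P1 and P3 and the methylene carbon C6, and behind C6 comes C5 with its aryl ring: `[Pd+:4]<-1(<-[P:1](C)(CC[P:3]1(C)C)C)[CH2:6][CH2:5]c1c(c(ccc1)Cl)O[C@H](c1ccc(cc1)F)CCn1ccnc1>>[PdH+:4]<-1<-2(<-[P:3](C)(C)CC[P:1]1(C)C)<-[CH:5](c1cccc(Cl)c1O[C@H](c1ccc(cc1)F)CCn1ccnc1)=[CH2:6]2`. This is the one step from the cycle that I want you to look at, and you can read the first structure as the start and the second as the end. The step is the loss of a beta hydrogen from a cationic palladium alkyl to the metal. An arrow marks a ligand atom that lends electrons to the metal, and arrows from neighbouring carbons stand for one side-on hold. Geometries and energies rest on OrbMol v2 (a neural network potential).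

Begin with what sits on the metal. At the start Pd4 holds bis(dimethylphosphino)ethane. The bridge between P1 and P3 closes a ring through the metal. The other partner is the alkyl chain, with C6 bonded to Pd4 and C5 bonded to C6. C5 carries the hydrogen H5 and a benzene ring. That ring holds a chloro group and, on the carbon between the chloro carbon and the carbon bonded to C5, an ether oxygen. From the oxygen the chain goes to a stereocentre bearing a fluorophenyl group and an ethyl tether that ends on an imidazole nitrogen. The marked change stays at the metal end of the molecule. In the drawing Pd4-H5 forms while C5-H5 breaks; C5 joins Pd4 as part of the bound alkene.

The drawing gives atoms and bonds and leaves several matters open. What charge does the whole carry, and is a partner ion present? The system is a cation with one charge, taken without a counterion. Does H5 touch the metal before the step begins? Though it is not drawn, at the start H5 and C5 are already held by Pd4, an agostic contact. Where do the groups stand around Pd4, and do they change places? On Pd4, C6 lies opposite P1 at the start and the former H5 opposite P3 at the end, and no rearranged form was computed.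

Now the shape. How far has H5 gone at the saddle point, and does it end on the metal? C5-H5 is 1.19 Å in the first minimum and 1.69 Å in the transition state. Pd4-H5 moves from 1.60 Å at the saddle to 1.57 Å in the second minimum. The angle C5-H5-Pd4 is 88° at the transition state and 68° in the second minimum. What do the carbons do meanwhile? Pd4-C5 is 2.34 Å in the first minimum and 2.28 Å at the transition state. Pd4-C6 passes from 2.03 Å through 2.14 Å at the saddle to 2.28 Å. At the saddle point C6-C5 is 1.41 Å; it is 1.50 Å in the first minimum and 1.36 Å in the second minimum. Do the phosphorus atoms feel the change? Pd4-P1 moves from 2.36 Å in the first minimum to 2.29 Å at the saddle point and to 2.24 Å in the second minimum. Pd4-P3 moves from 2.24 Å through 2.32 Å at the saddle to 2.36 Å.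

Last come the energies. OrbMol v2 aims to copy ωB97M-V/def2-TZVPD, and a small network trained at that level on similar steps corrected its electronic energies. What does the step cost? Energies are gas-phase electronic energy, counted from the first minimum, unless said otherwise. The step asks for a climb of 4.8 kcal/mol in electronic energy to the saddle point. A single starting conformer lies behind the barrier. Alongside stands 3.5 kcal/mol as the free energy of activation at 298 K and one atmosphere (Grimme's treatment of low modes). Thermal terms come from the potential without the correction. The end lies 2.2 kcal/mol above the start in electronic energy. In free energy at 298 K the end lies at 1.7 kcal/mol against the start. One barrier of the step, forward or back, lies near the method's error. Keep two limits in mind when you use these figures. Zero-point energy is left out of the electronic energies, and a hydrogen moves in this step. The other steps of the cycle were not calculated.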